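`C=[C:5]=[O:4].C[C:6](F)=[C:2]=O`

Groups first. In the substituted ketene, C6 carries a methyl group and a fluorine, and its double bond runs to C2, the central carbon, which holds a second double bond to a terminal oxygen. The plain ketene has no substituent: a methylene end is double-bonded to C5, and C5 is double-bonded to O4. The reaction as drawn: `C=[C:5]=[O:4].C[C:6](F)=[C:2]=O>>C=[C:5]1[O:4][C:2](=O)[C@@:6]1(C)F`.

Now read across the arrow. Both partners appear whole in the product: no atom leaves, no hydrogen moves, and neither side has a formal charge. Two bonds form. C6-C5 forms, joining the substituted carbon to the central carbon of the plain ketene. C2-O4 forms, joining the other central carbon to the oxygen of the plain ketene. Walk around the product from C6 to C5, on to O4, on to C2 and back to C6: that is a four-membered ring, with one oxygen among its atoms.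

Each partner gives up a different double bond. The substituted ketene uses its carbon-carbon one: C6-C2 drops to a single bond. The plain ketene uses its carbon-oxygen one: C5-O4 drops to a single bond. The remaining double bonds stay put. C5 keeps its methylene end, now outside the ring. C2 keeps its own oxygen, which gives a carbonyl group right beside the ring oxygen, an ester linkage inside the ring. C6 ends up with four different neighbours, the methyl group, the fluorine, C5 and C2, and the product is drawn as one configuration at that stereocentre.

That settles the bonds. The question left is how high the barrier to this ring closure is.

Energies are electronic, at B3LYP-D3(BJ)/def2-SVP; the barrier is counted from the complex of the two partners; each number in a solvent rests on single points at the gas-phase geometries and is set against the gas phase; 0.5 kcal/mol or less counts as about the same. The calculation arrives at a barrier of 18.1 kcal/mol in the gas phase. With the conductor-like model, acetonitrile lowers the barrier by 4.0 kcal/mol; toluene lowers it by 2.1 kcal/mol. With SMD, acetonitrile lowers the barrier by 3.9 kcal/mol; toluene lowers it by 1.7 kcal/mol. For each solvent the two continuum models, the conductor-like one and SMD, give barriers within 0.5 kcal/mol of each other. Charges are IAO charges. As drawn, the labelled atoms are C5 and O4 of the plain ketene and C6 and C2 of the substituted one, and at them C6-C5 and C2-O4 form while C6-C2 and C5-O4 each drop to a single bond. Signs aside, the labelled atoms bear 0.31 e more charge at the transition state than at the reactant end of the path. Take the 2,962 steps computed alike whose labelled atoms bear over 0.10 e more charge, signs aside, at the transition state: in every 100 of them acetonitrile in the conductor-like model lowers the barrier in 71, leaves it about the same in 20 and raises it in 9; this step is among the 71 with the lower barrier; in SMD acetonitrile lowers this step's barrier.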